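The bonds to make, reading `FC(F)(F)[C:5]#[N+:4][O-:8].C/[CH:2]=[CH:1]/c1ccncc1>>C[C@H:2]1[C:5](C(F)(F)F)=[N:4][O:8][C@@H:1]1c1ccncc1`, are C5-C2 and O8-C1. Nothing is drawn as breaking outright. C5-N4 is drawn triple on the left and double on the right, and C2-C1 drops to a single bond. As drawn, from left to right, this step is a 1,3-dipolar cycloaddition of a nitrile oxide to an alkene.

Who carries what: C5 bears the trifluoromethyl group, with N4 next to it and O8 at the end of the chain; N4 has the formal plus charge and O8 the formal minus. On the alkene, C2 bears the methyl group and C1 the pyridine ring. In the product, C5, N4, O8, C1 and C2 make up a five-membered ring, and C1 and C2 are both stereocentres.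

The saddle point and the minima on both sides were optimised at B3LYP-D3(BJ)/def2-SVP in gas phase. Every other level here is a single point on those geometries. Questions for later me: how high is the barrier at the level that found the saddle point? What does each single-point level give for that same saddle point? And how far does each one sit from the geometry's own level?

Energies are given in electronic energy at B3LYP-D3(BJ)/def2-SVP in the gas phase and a barrier is counted from the separated molecules, unless something else is named. The starting number for this step is a barrier of 5.2 kcal/mol at B3LYP-D3(BJ)/def2-SVP in the gas phase, in electronic energy, above the separated molecules. Keeping the same basis set, the calculation has a barrier of 13.3 kcal/mol at B3LYP/def2-SVP//B3LYP-D3(BJ)/def2-SVP in the gas phase, in electronic energy, above the separated molecules. Another functional on that basis set brings a barrier of 6.1 kcal/mol at PBE0-D3(BJ)/def2-SVP//B3LYP-D3(BJ)/def2-SVP in the gas phase, in electronic energy, above the separated molecules. The last single point has its own functional and its own basis set, and there the saddle point comes out with a barrier of 11.0 kcal/mol at ωB97M-V/def2-TZVP//B3LYP-D3(BJ)/def2-SVP in the gas phase, in electronic energy, above the separated molecules.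

Now the reaction energies, levels in the same order. The geometry's own level opens with a reaction energy of -46.1 kcal/mol at B3LYP-D3(BJ)/def2-SVP in the gas phase, in electronic energy, between the separate, relaxed molecules of the two sides. Next comes a reaction energy of -38.7 kcal/mol at B3LYP/def2-SVP//B3LYP-D3(BJ)/def2-SVP in the gas phase, in electronic energy, between the separate, relaxed molecules of the two sides. The third entry in my notes is a reaction energy of -52.4 kcal/mol at PBE0-D3(BJ)/def2-SVP//B3LYP-D3(BJ)/def2-SVP in the gas phase, in electronic energy, between the separate, relaxed molecules of the two sides. The last single point brings a reaction energy of -54.3 kcal/mol at ωB97M-V/def2-TZVP//B3LYP-D3(BJ)/def2-SVP in the gas phase, in electronic energy, between the separate, relaxed molecules of the two sides.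

Back to the barrier, for the shifts, one level at a time. Starting with the level on the same basis set, set against B3LYP-D3(BJ)/def2-SVP, B3LYP/def2-SVP//B3LYP-D3(BJ)/def2-SVP raises the barrier, counted from the separated molecules, by 8.1 kcal/mol; both barriers are in electronic energy in the gas phase. For the other functional on that basis set, set against B3LYP-D3(BJ)/def2-SVP, PBE0-D3(BJ)/def2-SVP//B3LYP-D3(BJ)/def2-SVP moves the barrier, counted from the separated molecules, by 0.9 kcal/mol: the two values count as about the same; both barriers are in electronic energy in the gas phase. And for the last single point, set against B3LYP-D3(BJ)/def2-SVP, ωB97M-V/def2-TZVP//B3LYP-D3(BJ)/def2-SVP raises the barrier, counted from the separated molecules, by 5.8 kcal/mol; both barriers are in electronic energy in the gas phase.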